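Read as drawn, the acetoxy member `COC(=O)[C@@]1(OC(C)=O)C[C@H]2C=N[C@@H]1N=N2` and the methoxymethyl member `COC[C@]1(C(=O)OC)C[C@H]2C=N[C@@H]1N=N2` differ in one group on a quaternary ring carbon, and that carbon carries an ester group in both. Each is a bicycle in which two nitrogens joined by a double bond bridge a six-membered ring that holds a third nitrogen. For the acetoxy member the step as drawn is `COC(=O)[C@@]1(OC(C)=O)C[C@H:7]2[CH:8]=[N:2][C@@H:6]1[N:3]=[N:1]2>>COC(=O)[C@@]1(OC(C)=O)C[CH:7]=[CH:8][N:2]=[CH:6]1.[N:1]#[N:3]`. C7-N1 and N3-C6 break, and N1 and N3 leave as dinitrogen. C7-C8 and C6-N2 each rise to a double bond, N1-N3 rises to a triple bond, and N2-C8 drops to a single bond. The methoxymethyl member changes the same bonds. The carbon that bears the varied group is bonded to C6, an atom that loses a bond, and none of its own bonds breaks. In the acetoxy group an oxygen sits directly on that carbon; in the methoxymethyl group a methylene stands between them.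

The forecaster reasoned that N2 would donate into C6 as that carbon shed N3. Some positive character should then appear at C6. The forecaster argued that anything withdrawing electrons beside C6 would make the transition state less comfortable. The forecaster judged the acetoxy oxygen to be inductively withdrawing, and it thought the methoxymethyl group would behave like an alkyl group. The forecaster concluded that the methoxymethyl member would have the lower barrier, and it guessed a figure for the gap.

Unless something else is named, an energy here is an electronic energy at ωB97M-V/def2-TZVP on geometries from B3LYP-D3(BJ)/def2-SVP in the gas phase, and a barrier is counted from the reactant at its lowest located minimum. On the order of the two barriers, the blind forecast that the methoxymethyl member would have the lower barrier does not hold: the barrier in electronic energy above the reactant at its lowest located minimum at ωB97M-V/def2-TZVP//B3LYP-D3(BJ)/def2-SVP in the gas phase for the methoxymethyl member, 13.6 kcal/mol, is higher than that for the acetoxy member, 10.4 kcal/mol. The blind forecast of 1.5 kcal/mol for the gap by which the methoxymethyl member would lie below the other, both barriers taken in electronic energy above the reactant at its lowest located minimum at ωB97M-V/def2-TZVP//B3LYP-D3(BJ)/def2-SVP in the gas phase, came out 4.7 kcal/mol too large. In the calculation, the barrier in electronic energy above the reactant at its lowest located minimum at ωB97M-V/def2-TZVP//B3LYP-D3(BJ)/def2-SVP in the gas phase of the methoxymethyl member lies 3.2 kcal/mol above that of the acetoxy member.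

Now the transition states, beginning with the two breaking bonds, one of which ends at C6, the atom beside the varied group. Here C7-N1 at the transition state of the acetoxy member, 1.85 Å, is longer than N3-C6, 1.79 Å. C7-N1 at the transition state of the methoxymethyl member, 1.87 Å, is longer than N3-C6, 1.80 Å. By bond order is meant the Wiberg bond order in the IAO basis, at B3LYP-D3(BJ)/def2-SVP. On that measure, C7-N1 and N3-C6 are about equally far along at the transition state of the acetoxy member, and at the transition state of the methoxymethyl member, C7-N1 and N3-C6 are about equally far along. Set side by side, the two members are about the same in the C7-N1 distance, the N3-C6 distance, the mean share of their change in bond order that the two breaking bonds have made and the synchronicity, all at the transition state. Along the path, the transition state is early in both members. At the far end of the step stand dinitrogen and the ring `COC(=O)[C@]1(OC(C)=O)C=NC=CC1` or its methoxymethyl counterpart `COC[C@@]1(C(=O)OC)C=NC=CC1`, and the reaction energy in electronic energy between the separate, relaxed molecules of the two sides at ωB97M-V/def2-TZVP//B3LYP-D3(BJ)/def2-SVP in the gas phase for the acetoxy member, -32.3 kcal/mol, and that for the methoxymethyl member, -32.6 kcal/mol, are about the same. Taken at the level of the geometries, the barrier in electronic energy above the reactant at its lowest located minimum at B3LYP-D3(BJ)/def2-SVP in the gas phase for the methoxymethyl member, 9.5 kcal/mol, is higher than that for the acetoxy member, 6.9 kcal/mol.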